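What the forecaster could see in this case was the drawing of one step, the bonds that change and the question put to it; what it could not see was any number from the calculation. The step is drawn as `[C:5](C)(=[CH2:1])c1cc(sc1)CN[C@H]1[C@@H]([C@H]2C(C)([C@@H](C1)C2)C)C.C[N:3](C)[CH2:2]>>c1c([C:5]([CH2:1][CH2:2][N:3](C)C)C)cc(s1)CN[C@H]1[C@@H]([C@H]2C(C)([C@H](C2)C1)C)C`. The step is an addition of a carbon radical to the methylene carbon of a vinyl arene.

The structures can be read as follows. In the substrate, C5 carries a methyl group and a thiophene ring, and it is double bonded to the methylene carbon C1. The same ring carries, through a methylene link, a secondary amine with a bridged bicyclic group. In the dimethylaminomethyl radical, the radical carbon C2 is bonded to N3. One bond forms, C1-C2, and C1-C5 turns into a single bond. The product has its unpaired electron on C5.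

The forecaster reasoned that the nitrogen lone pair would make the attacking radical less reactive than a simple alkyl radical. It expected attack at C1 to meet little resistance. The forecaster thought the methyl group on C5 would bring effects that roughly cancel. It expected the distant amine to have almost no direct effect. The forecaster judged that a strongly exothermic step would keep the barrier low, while pyramidalisation of the radical would cost some of its lone-pair stabilisation. The forecaster reasoned that the transition state should be early, with C1 only starting to pyramidalise and the forming bond long.

Now for the calculation. A neural network potential named OrbMol v2 supplied energies and geometries. For the energies, values are gas-phase electronic energy, counted from the separate molecules.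

The calculation gives the step a barrier that comes to 2.4 kcal/mol. The blind forecast of 5.0 kcal/mol for the barrier lay 2.6 kcal/mol too high. Across the whole step there is a -26.5 kcal/mol reaction energy between the separate, relaxed molecules of the two sides. The path began from one starting conformer.

Next come the geometries, one picture at a time. The reactants have C1-C5 at 1.33 Å at the reactant end and an N3-C2 distance of 1.37 Å at the path's reactant end. The product has a C1-C2 length of 1.55 Å at the path's product end, a C1-C5 distance of 1.50 Å at the path's end and an N3-C2 distance of 1.45 Å at the product end of the path. The saddle point has a C1-C5 distance of 1.36 Å at the saddle point and an N3-C2 distance of 1.38 Å at the saddle point, and the bond being made appears there as a C1-C2 distance of 2.31 Å in the transition structure. The guess of 2.33 Å for C1-C2 lay 0.02 Å too long. The potential was fitted to ωB97M-V with def2-TZVPD. The energy of the separated reactants was raised by four tenths of a kcal/mol, a shift fitted to DFT on like steps.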